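Two bonds have to form in `C1COC([C:8]#[N+:4][S-:6])O1.C[C:9](CC(F)(F)F)=[O:7]>>C[C@:9]1(CC(F)(F)F)[C:8](C2OCCO2)=[N:4][S:6][O:7]1`: C8-C9 and S6-O7. No bond is drawn as breaking outright, and two bonds change their drawn order instead. C8-N4 is drawn triple on the left and double on the right, and C9-O7 drops to a single bond. On the left, N4 bears a formal positive charge and S6 a formal negative charge; on the right both charges are gone. C8 carries the ring with two oxygen atoms, and C9 carries a methyl group and a trifluoroethyl group. The product contains a new five-membered ring of two carbons, one nitrogen, one sulfur and one oxygen.

As drawn, from left to right, this step is a 1,3-dipolar cycloaddition of a nitrile sulfide to a carbonyl group. This way round is one of two ways in which these two partners could add; calculation alone does not settle which way such partners take in an experiment.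

Three questions open from here. How high is the saddle point between these structures? How far does that number move when the same structures are given other energy methods? Where does the step end?

A barrier is a difference of two energies, and one saddle point can be quoted with several such differences, all correct. In what comes next, unless something else is named, barriers are counted from the separated molecules and given in electronic energy, in the gas phase, at ωB97M-V/def2-TZVP//B3LYP-D3(BJ)/def2-SVP. For the step as drawn, the calculation gives a 16.9 kcal/mol barrier in electronic energy above the separated molecules at ωB97M-V/def2-TZVP//B3LYP-D3(BJ)/def2-SVP in the gas phase.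

Now the energy method changes and the structures stay. One set of structures, the saddle point and the minima on both sides as optimised at B3LYP-D3(BJ)/def2-SVP, gives a barrier in electronic energy above the separated molecules in the gas phase of 11.1 kcal/mol at B3LYP-D3(BJ)/def2-SVP, 16.2 kcal/mol at M06-2X/6-31G(d), 10.6 kcal/mol at PBE0-D3(BJ)/def2-SVP, 20.2 kcal/mol at ωB97X-D/def2-TZVP and 16.9 kcal/mol at ωB97M-V/def2-TZVP. Each of these values can be read against the value from the method that produced the geometries. Taking them in turn, in electronic energy in the gas phase, the change from B3LYP-D3(BJ)/def2-SVP to M06-2X/6-31G(d)//B3LYP-D3(BJ)/def2-SVP raises the barrier, counted from the separated molecules, by 5.1 kcal/mol. Next, in electronic energy in the gas phase, the change from B3LYP-D3(BJ)/def2-SVP to PBE0-D3(BJ)/def2-SVP//B3LYP-D3(BJ)/def2-SVP moves the barrier, counted from the separated molecules, by 0.5 kcal/mol: the two values count as about the same. For the remaining comparison, in electronic energy in the gas phase, the change from B3LYP-D3(BJ)/def2-SVP to ωB97X-D/def2-TZVP//B3LYP-D3(BJ)/def2-SVP raises the barrier, counted from the separated molecules, by 9.1 kcal/mol.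

What remains is the end of the path, the product with its closed ring. The path ends with a reaction energy of -9.0 kcal/mol in electronic energy between the minima at the two ends of the path at B3LYP-D3(BJ)/def2-SVP in the gas phase. The calculation finds a reaction energy of -22.6 kcal/mol in electronic energy between the minima at the two ends of the path at ωB97M-V/def2-TZVP//B3LYP-D3(BJ)/def2-SVP in the gas phase.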